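A: Given `CC(C)O[C:5]1=[CH:9][CH2:3][S:1](=O)(=O)[C@@H:7]1C>>CC(C)O/[C:5]([CH:9]=[CH2:3])=[CH:7]\C.O=[S:1]=O`, the forecaster thought that both carbon-sulfur bonds would have to stretch a good deal.

B: Read the drawing with me first. What is joined to what?

A: The ring has five atoms: S1, C3, C9, C5 and C7. S1 carries two oxygens, C5 carries the isopropoxy group and a double bond to C9, and C7 carries the methyl group. C3-S1 and C7-S1 break. C3-C9 rises to a double bond, C5-C7 rises to a double bond, and C9-C5 drops to a single bond.

A: As drawn, from left to right, this step is a cheletropic loss of sulfur dioxide from a 3-sulfolene to a diene.

B: Which of the two bonds was to stretch further, and on what grounds?

A: The forecaster reasoned that C7-S1 would be the weaker bond because C7 carries the methyl group. It reasoned that partial positive character would be better tolerated at C7, which is probably mistaken, since the isopropoxy group can stabilise such charge by conjugation at C3 but not at C7. In the forecaster's view, the isopropoxy group on C5 should help at C3 only after that bond had stretched well. The forecaster concluded that C7-S1 would be clearly longer than C3-S1 at the transition state.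

B: And where on the path was that transition state supposed to lie?

A: Both bonds should have to stretch substantially before the diene could appear. The forecaster inferred that the transition state would lie near the middle of the path.

B: How high was the climb meant to be?

A: The forecaster expected the alkoxy and methyl groups to ease the barrier only modestly. It thought that the ring would still need considerable heating.

B: Then on to the calculation. What happens to C3-S1?

A: The optimised structures have C3-S1 measuring 1.84 Å at the reactant end of the path and C3-S1 measuring 2.42 Å at the transition state. The forecast of 2.35 Å for C3-S1 is 0.07 Å shorter than the calculated value and counts as a hit.

B: And the bond to the carbon with the methyl group?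

A: For that one the path shows C7-S1 measuring 1.85 Å at the reactant end of the path and C7-S1 measuring 2.10 Å at the transition state. The forecast of 2.55 Å for C7-S1 is 0.45 Å longer than the calculated value. The guess that C7-S1 would be clearly longer than C3-S1 at the transition state does not hold.

B: Distances are one measure. How far has each bond come in terms of electrons?

A: By bond order is meant the Wiberg bond order in the IAO basis, by charge the IAO charge, at B3LYP-D3(BJ)/def2-SVP. The saddle point carries a bond order of 0.30 for C3-S1 at the transition state and a bond order of 0.48 for C7-S1. C3-S1 has made 61% of its change in bond order, and C7-S1 has made 39% of its change in bond order. On average the two breaking bonds stand at 50% of their change in bond order. Concerning the place of the saddle point on the path, the blind forecast that the transition state would be central holds: the saddle point is central. At the transition state, C3-S1 is further along than C7-S1.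

B: What are the carbon atoms of the frame doing at that point?

A: The three carbon-carbon bonds there show a bond order of 1.43 for C3-C9 at the transition state, a bond order of 1.19 for C5-C7 and a bond order of 1.40 for C9-C5.

B: And the sulfur atom?

A: S1 has a charge of 1.90 e on S1 at the reactant end of the path and a charge of 1.51 e on S1 at the transition state.

B: Is this a true saddle point, and what moves in it?

A: The structure has a single imaginary frequency of 257i cm-1. C3-S1 makes up 71% of the stretching of the two breaking bonds in the imaginary mode, and C7-S1 makes up 29% of the stretching of the two breaking bonds in the imaginary mode. Along the path the bonds change in one stage.

B: That leaves the energies.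

A: The level is ωB97M-V/def2-TZVP//B3LYP-D3(BJ)/def2-SVP in the gas phase and the energies are given in electronic energy, unless something else is named; a barrier is counted from the reactant at its lowest located minimum. The step comes with a reaction energy of 20.3 kcal/mol in electronic energy between the separate, relaxed molecules of the two sides at ωB97M-V/def2-TZVP//B3LYP-D3(BJ)/def2-SVP in the gas phase. The climb to the saddle point comes out as a 31.9 kcal/mol barrier in electronic energy above the reactant at its lowest located minimum at ωB97M-V/def2-TZVP//B3LYP-D3(BJ)/def2-SVP in the gas phase. The blind forecast of 32.0 kcal/mol for the barrier in electronic energy above the reactant at its lowest located minimum at ωB97M-V/def2-TZVP//B3LYP-D3(BJ)/def2-SVP in the gas phase lies 0.1 kcal/mol over the calculated value and counts as a hit.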